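The ring of `C[C:9]1=[CH:4][CH2:7][CH:10]=[C:6](c2cccc(F)c2)[CH2:11]1` has a methyl group on C9 and a phenyl ring with a meta fluorine on C6, and the methylene carbon C11 stands between these two substituted carbons. The other methylene carbon, C7, stands between C4 and C10, each of which carries one hydrogen and no substituent. The double bonds are C4-C9 and C6-C10, so the molecule is a cyclohexadiene with a methylene carbon on either side of each double bond. Each methylene carbon bears two hydrogens, and one of each pair is named here after its carbon: H7 on C7 and H11 on C11. The reaction as drawn is `C[C:9]1=[CH:4][CH2:7][CH:10]=[C:6](c2cccc(F)c2)[CH2:11]1>>C[c:9]1[cH:4][cH:7][cH:10][c:6](-c2cccc(F)c2)[cH:11]1.[H][H]`. Reading across the arrow, H7 and H11 leave the ring and end up bonded to each other as dihydrogen, `[H][H]`, while the ring becomes the benzene ring of `C[c:9]1[cH:4][cH:7][cH:10][c:6](-c2cccc(F)c2)[cH:11]1`. Two bonds break, H7-C7 and C11-H11, and one forms, H7-H11. C7 and C11 are not neighbours: each way round the ring from one to the other passes two other carbons, C4 and C9 on one side, C10 and C6 on the other. So the new bond joins two hydrogens that start on separate ring carbons. Each of C7 and C11 keeps one hydrogen and passes from a saturated carbon to a carbon of the benzene ring. In the same step, C7-C4, C7-C10, C9-C11 and C11-C6, single as drawn in the reactant, gain double-bond character, whereas C4-C9 and C6-C10, double as drawn, give up double-bond character. That makes nine bonds in all: three involving hydrogen and six in the ring. How high is the barrier of this step?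

No structure was relaxed in a solvent: each number there rests on single points at the gas-phase geometries and is set against the gas phase; energies are electronic, at B3LYP-D3(BJ)/def2-SVP, the barrier counted from the minimum at the reactant end of the path; 0.5 kcal/mol or less counts as about the same. The calculation gives this step a barrier of 46.3 kcal/mol in the gas phase. The conductor-like model lowers the barrier by 0.3 kcal/mol in acetonitrile and lowers it by 0.1 kcal/mol in toluene: both count as about the same as in the gas phase. SMD leaves the barrier unchanged to the tenth of a kcal/mol in acetonitrile and raises it by 0.2 kcal/mol in toluene: both count as about the same as in the gas phase. For each solvent the two continuum models, the conductor-like one and SMD, give barriers within 0.5 kcal/mol of each other. The methyl group on C9 and the fluorophenyl group on C6 stay bonded to the ring in `C[c:9]1[cH:4][cH:7][cH:10][c:6](-c2cccc(F)c2)[cH:11]1`. Charges are IAO charges. The named atoms are, as drawn, the ring carbons C4, C6, C7, C9, C10 and C11 and the hydrogens H11 and H7; at them H7-C7 and C11-H11 break, H7-H11 forms, and the ring bonds C7-C4, C7-C10, C9-C11, C11-C6, C4-C9 and C6-C10 change in bond order. At the transition state the named atoms bear 0.35 e less charge, signs aside, than at the reactant end of the path. In every 100 steps computed alike whose named atoms bear over 0.10 e less charge, signs aside, at the transition state, acetonitrile in the conductor-like model lowers the barrier in 31, raises it in 34 and leaves it about the same in 35: this step belongs to the 35 with about the same barrier; in SMD acetonitrile leaves this step's barrier about the same.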